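The forecaster thought of a mismatch at the sight of `C=C/[CH:3]=[N+:4](/C)[CH2-:6].CO[CH:9]=[CH2:2]>>C=C[C@@H:3]1[N:4](C)[CH2:6][C@@H:9](OC)[CH2:2]1`. An ylide rich in electrons would be meeting a vinyl ether that should be rich in electrons as well. As drawn, from left to right, this step is a 1,3-dipolar cycloaddition of an azomethine ylide to an alkene. Partner A is `C=C/[CH:3]=[N+:4](\[CH2-:6])C`, which bears C3, N4 and C6, and partner B is `[CH2:2]=[CH:9]OC`, which bears C2 and C9. The drawing shows what has to change: C3 carries the vinyl group, C9 carries the methoxy group, and the new bonds C3-C2 and C6-C9 close a ring of five atoms.

What can be asked of such a pair before any calculation? The forecaster reasoned that the methoxy group should push charge toward C2 and make that carbon the nucleophilic end of the alkene. It reasoned that the vinyl group should draw negative charge away from C3 and make C3 the accepting end of the dipole. The forecaster concluded that C3-C2 should be the shorter forming bond. C6-C9 was thought to lag, since C9 would be the less nucleophilic alkene carbon. The forecaster judged that bond formation at the carbanionic end C6 would be deferred. Two clearly different lengths were therefore expected, with C3-C2 short and C6-C9 stretched. The forecaster argued that a strongly exothermic step between neutral partners should reach its transition state early, with both forming bonds still long. The forecaster reasoned that the electronic mismatch and the methoxy group should lift the barrier above that of the simplest ylide additions.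

Each of these claims needs a number. Where do the two pairs of carbons stand at the saddle point? The optimised structure has C3-C2 measuring 2.43 Å at the transition state. The forecast of 2.15 Å for C3-C2 turned out 0.28 Å too short. Turning to the other forming bond, the calculation has C6-C9 measuring 2.31 Å. The forecast of 2.45 Å for C6-C9 turned out 0.14 Å too long, which counts as a hit. The guess that C3-C2 would be the shorter forming bond did not hold: C6-C9 is the shorter of the two.

How many stages does the path have? The path has a single stage.

Lengths alone need an end point, and the product end supplies one, with C3-C2 measuring 1.53 Å at the product end of the path and C6-C9 measuring 1.55 Å. The bond orders are of Wiberg's kind, in the IAO basis and the charges are IAO charges, at B3LYP-D3(BJ)/def2-SVP. How far have the forming bonds come, then? The calculation assigns C3-C2 with a bond order of 0.27 at the transition state and C6-C9 with a bond order of 0.33. The two forming bonds have made 29% of their change in bond order on average. What of the bonds inside the two partners? Here the calculation has C3-N4 with a bond order of 1.27, N4-C6 with a bond order of 1.27 and C2-C9 with a bond order of 1.56. How even is the progress of the two forming bonds? The answer is a synchronicity of 0.90 at the transition state. The blind forecast that the transition state would be early holds: the saddle point is early.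

Does charge cross between the partners by this point? Partner A has given up 0.09 e of charge at the transition state, and partner B has taken up 0.09 e of charge at the transition state. What do the frontier orbitals offer for the two possible directions? The gap from the HOMO of partner B to the LUMO of partner A at B3LYP-D3(BJ)/def2-SVP, 5.2 eV, is larger than the gap from the HOMO of partner A to the LUMO of partner B at B3LYP-D3(BJ)/def2-SVP, 4.9 eV.

Only now come the energies. What follows is electronic energy at ωB97M-V/def2-TZVP on geometries from B3LYP-D3(BJ)/def2-SVP in the gas phase, with each barrier counted from the separated molecules, wherever nothing else is named. What does the whole step deliver? The calculation gives a -65.0 kcal/mol reaction energy in electronic energy between the separate, relaxed molecules of the two sides at ωB97M-V/def2-TZVP//B3LYP-D3(BJ)/def2-SVP in the gas phase. What does reaching the saddle point cost? Each partner has to take on its transition-state shape, and the two shapes then meet. The electronic distortion energy of partner A at B3LYP-D3(BJ)/def2-SVP in the gas phase, 10.2 kcal/mol, and that of partner B, 9.6 kcal/mol, are about the same. The 10.2 kcal/mol of electronic energy to distort partner A, the 9.6 kcal/mol of electronic energy to distort partner B and the electronic interaction energy of -16.8 kcal/mol between them add up to the barrier of 3.0 kcal/mol in electronic energy above the separated molecules at B3LYP-D3(BJ)/def2-SVP in the gas phase.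

One question remains, the height of the barrier under the convention named above. The calculation arrives at a barrier that comes to 5.5 kcal/mol in electronic energy above the separated molecules at ωB97M-V/def2-TZVP//B3LYP-D3(BJ)/def2-SVP in the gas phase. The blind forecast of 11.5 kcal/mol for the barrier in electronic energy above the separated molecules at ωB97M-V/def2-TZVP//B3LYP-D3(BJ)/def2-SVP in the gas phase turned out 6.0 kcal/mol too high.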